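`Cc1cc(=O)n(-c2ccc(F)cc2)nc1C(=O)Nc1cccc(C(=O)N(C)C)[c:9]1[O-:7].[CH3:1][Br:6]`

What does the transition state look like when the substrate meets bromomethane, and how high is the barrier? O7 carries the negative charge and sits on the ring carbon C9. One ring neighbour of C9 bears the dimethylamide group, and the other bears an amide nitrogen. In the bromomethane, C1 is a methyl carbon with Br6 as its only neighbour other than hydrogen. The reaction as drawn is `Cc1cc(=O)n(-c2ccc(F)cc2)nc1C(=O)Nc1cccc(C(=O)N(C)C)[c:9]1[O-:7].[CH3:1][Br:6]>>Cc1cc(=O)n(-c2ccc(F)cc2)nc1C(=O)Nc1cccc(C(=O)N(C)C)[c:9]1[O:7][CH3:1].[Br-:6]`. As drawn, from left to right, this step is a displacement of halide from an alkyl halide by an aryloxide. The bond O7-C1 forms and the bond C1-Br6 breaks.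

The forecaster pictured attack from the side opposite bromide, and it expected a transition state roughly central to slightly late. At that transition state C1-Br6 should be stretched, and O7-C1 should remain beyond its final length. The forecaster reasoned that O7 would be a poor nucleophile, since its charge would spread into the ring and be drawn off by the dimethylamide carbonyl. It argued that the amide hydrogen would stabilise O7 in the reactant and that this stabilisation would be partly lost at the transition state. It expected a barrier above that of a simple alkoxide.

The optimised transition state has lengths of 2.02 Å for O7-C1 and 2.39 Å for C1-Br6 at the transition state. On the forming bond, the forecast of 2.02 Å for O7-C1 proved exactly right, which counts as a hit. The forecast of 2.33 Å for C1-Br6 proved 0.06 Å too short, which counts as a hit. Beside these stand C1-Br6 at 1.95 Å at the reactant end of the path and O7-C1 at 1.43 Å at the product end of the path. The atoms around the methyl carbon show an angle O7-C1-Br6 of 177° at the transition state.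

How far have the bonds changed? Charges are GFN2-xTB charges and bond orders are Wiberg bond orders from GFN2-xTB, on the potential's geometries. The calculation assigns O7-C1 with a bond order of 0.34 at the transition state and C1-Br6 with a bond order of 0.55. The oxygen's bond to its ring carbon appears as C9-O7 with a bond order of 1.28.

Which partner gives electrons? The substrate has given up charge at the transition state, and the bromomethane has taken up charge at the transition state.

How high is the barrier? Unless something else is named, barriers are counted from the complex of the two partners and given in electronic energy, in the gas phase, from OrbMol v2. In place of DFT stands OrbMol v2, a neural network potential whose teacher was ωB97M-V/def2-TZVPD; only one starting conformer was followed. For this step the calculation arrives at a barrier of 18.7 kcal/mol. The blind forecast of 16.0 kcal/mol for the barrier proved 2.7 kcal/mol too low.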